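The bonds that have to be made and broken can be read from the structures alone, and the step as drawn is `C[C:6]1=[C:4](C)[C@H:1](Oc2ccccc2)[C:2]1=O>>C[C:6](/[C:4](C)=[CH:1]\Oc1ccccc1)=[C:2]=O`. In the four-membered ring of the reactant, C1 carries the phenoxy group and a hydrogen, C2 carries the carbonyl oxygen, and C4 and C6 each carry a methyl group. C2-C1 breaks, so the ring opens. No bond forms between atoms that were apart. C2-C6 rises to a double bond, which leaves C2 doubly bonded to both C6 and oxygen. C4-C1 rises to a double bond, and C6-C4 drops to a single bond. The step drawn here, read from left to right, is an electrocyclic ring opening of a cyclobutenone to a vinylketene.

The case discussed here is one saddle point, which connects `CC1=C(C)[C@H](Oc2ccccc2)C1=O` with `CC(=C=O)/C(C)=C\Oc1ccccc1`. That saddle point and the minima on both sides were optimised at B3LYP-D3(BJ)/def2-SVP. The levels B3LYP/6-31G(d) and M06-2X/def2-TZVP enter as single points on those geometries. Two questions are open. How high does the saddle point stand above the reactant? And how far does that number differ from one level to another? What follows is electronic energy at B3LYP-D3(BJ)/def2-SVP in the gas phase wherever nothing else is named, with each barrier counted from the reactant at its lowest located minimum.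

For the opening of the four-membered ring, the calculation gives a barrier in electronic energy above the reactant at its lowest located minimum at B3LYP-D3(BJ)/def2-SVP in the gas phase that comes to 35.2 kcal/mol. Turning to the single points, the first of them yields a barrier in electronic energy above the reactant at its lowest located minimum at B3LYP/6-31G(d)//B3LYP-D3(BJ)/def2-SVP in the gas phase that comes to 36.4 kcal/mol. The second single point provides a barrier in electronic energy above the reactant at its lowest located minimum at M06-2X/def2-TZVP//B3LYP-D3(BJ)/def2-SVP in the gas phase that comes to 37.5 kcal/mol.

A further question concerns the two ends of the step. What separates the relaxed ring compound from the relaxed open-chain product at each level? The optimised minima themselves carry a 2.1 kcal/mol reaction energy in electronic energy between the separate, relaxed molecules of the two sides at B3LYP-D3(BJ)/def2-SVP in the gas phase. The first set of single points on those minima supplies a 4.5 kcal/mol reaction energy in electronic energy between the separate, relaxed molecules of the two sides at B3LYP/6-31G(d)//B3LYP-D3(BJ)/def2-SVP in the gas phase. From the second set comes a 2.2 kcal/mol reaction energy in electronic energy between the separate, relaxed molecules of the two sides at M06-2X/def2-TZVP//B3LYP-D3(BJ)/def2-SVP in the gas phase.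

The remaining matter is the size and direction of each shift in the barrier, measured against the level at which the geometries were found. Taking the single points in the same order, set against B3LYP-D3(BJ)/def2-SVP, B3LYP/6-31G(d)//B3LYP-D3(BJ)/def2-SVP raises the barrier, counted from the reactant at its lowest located minimum, by 1.2 kcal/mol, both in electronic energy in the gas phase. For the second single point, set against B3LYP-D3(BJ)/def2-SVP, M06-2X/def2-TZVP//B3LYP-D3(BJ)/def2-SVP raises the barrier, counted from the reactant at its lowest located minimum, by 2.4 kcal/mol, both in electronic energy in the gas phase.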